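`COC(=O)Oc1cc[n:2][c:1]([N:6]=[N+:4]=[N-:9])c1`

An azide group sits on C1, and the ring nitrogen N2 is bonded to C1, in the reaction as drawn: `COC(=O)Oc1cc[n:2][c:1]([N:6]=[N+:4]=[N-:9])c1>>COC(=O)Oc1cc[n:2]2[c:1](c1)[n:6][n:4][n:9]2`. The step drawn here, read from left to right, is an azide-tetrazole ring closure.

What is the starting molecule? It is a pyridine ring with two substituents. C1 carries the azide, a chain of three nitrogens: N6 is bonded to C1, N4 stands in the middle with a formal positive charge, and N9 is the end atom with a formal negative charge. N2 bears no group beyond its two ring bonds. The second substituent is a methyl carbonate group, joined through an oxygen to the ring carbon opposite N2. One ring carbon bearing a hydrogen lies between that position and C1.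

Which atoms have to meet? They are N9 and N2, which are not bonded as drawn. The chain runs from N9 through N4 and N6 to C1, and C1 is bonded to N2, so a bond between the two ends closes a ring.

Which bonds change? N2-N9 forms, and it is the one new bond of the step. No bond is drawn as breaking. C1-N6, a single bond in the azide as drawn, gains double-bond character. N4-N9 is drawn as a double bond in the azide and stands in the new ring of the product.

What is new in the product? `COC(=O)Oc1cc[n:2]2[n:9][n:4][n:6][c:1]2c1` has a new five-membered ring of four nitrogens and one carbon, fused to the six-membered ring. N2 now bears three ring bonds, and the formal charges of the chain are gone as drawn.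

The geometries come from B3LYP-D3(BJ)/def2-SVP; the barriers, electronic energies in the gas phase, count from the reactant at its lowest located minimum. Between B3LYP/def2-SVP and B3LYP-D3(BJ)/def2-SVP this step's barrier moves by -0.7 kcal/mol: from 21.6 kcal/mol to 20.9 kcal/mol. Among the 355 steps of its class computed alike the median move is -0.6 kcal/mol; between -1.0 kcal/mol and -0.5 kcal/mol lie eight of ten: this step lies inside that span. For a next step of this class computed alike: add the class's median to the barrier at B3LYP/def2-SVP and allow for 0.4 kcal/mol: so near the sum came to the barrier at B3LYP-D3(BJ)/def2-SVP in eight of ten or more of these steps. On this step itself 21.6 kcal/mol with the median added gives 21.0 kcal/mol, 0.1 kcal/mol from the 20.9 kcal/mol at B3LYP-D3(BJ)/def2-SVP: within that allowance.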